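`C[N:3]([C:8](/N=C\N)=[CH2:2])[NH2:5]`

A: Start with the ring of reacting atoms at the saddle point. It has five members: H5, N5, N3, C8 and C2. The starting structure is `C[N:3]([C:8](/N=C\N)=[CH2:2])[NH2:5]`.

B: Walk me round it.

A: N3 carries a methyl group, the amino nitrogen N5 and the vinylic carbon C8. C8 is drawn with a double bond to the methylene carbon C2. H5 sits on N5. In this step N5-H5 breaks and C2-H5 forms, and the hydrogen ends up on what becomes a methyl group.

B: And the skeleton it crosses?

A: C8-C2 drops to a single bond, and N3-N5 rises to a double bond. The product is `[H]/[N:5]=[N+:3](/C)[C-:8](/N=C\N)[CH3:2]`, drawn with a positive formal charge on N3 and a negative one on C8.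

B: A neutral reactant, then, and a product with two formal charges on neighbouring atoms. The amidine-like arm on C8 is untouched?

A: Untouched as drawn. Four bonds change, all inside that ring.

B: Then the questions. How high is the barrier for moving H5 across? And how much does that number move when the level changes?

A: The convention comes before any energy: the level is B3LYP-D3(BJ)/def2-SVP in the gas phase and the energies are given in electronic energy, unless something else is named; a barrier is counted from the minimum at the reactant end of the path. The saddle point and the minima on both sides were optimised at that level, and every other level is a single point on those geometries.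

B: Go on, the geometry's own level to begin with.

A: For the hydrogen shift the calculation gives a 35.3 kcal/mol barrier in electronic energy above the minimum at the reactant end of the path at B3LYP-D3(BJ)/def2-SVP in the gas phase.

B: What does the same calculation give when the dispersion term is left off?

A: There the calculation gives a 35.2 kcal/mol barrier in electronic energy above the minimum at the reactant end of the path at B3LYP/def2-SVP//B3LYP-D3(BJ)/def2-SVP in the gas phase.

B: And the third level?

A: It yields a 38.5 kcal/mol barrier in electronic energy above the minimum at the reactant end of the path at ωB97M-V/def2-TZVP//B3LYP-D3(BJ)/def2-SVP in the gas phase.

B: Now the reaction energies, in the same order.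

A: At the geometry's own level the calculation gives a reaction energy of 10.6 kcal/mol in electronic energy between the minima at the two ends of the path at B3LYP-D3(BJ)/def2-SVP in the gas phase. Next comes a reaction energy of 10.3 kcal/mol in electronic energy between the minima at the two ends of the path at B3LYP/def2-SVP//B3LYP-D3(BJ)/def2-SVP in the gas phase. The third level gives a reaction energy of 15.5 kcal/mol in electronic energy between the minima at the two ends of the path at ωB97M-V/def2-TZVP//B3LYP-D3(BJ)/def2-SVP in the gas phase.

B: Then the shifts of the barrier against the geometry's own level.

A: According to the calculation, going from B3LYP-D3(BJ)/def2-SVP to B3LYP/def2-SVP//B3LYP-D3(BJ)/def2-SVP, in electronic energy in the gas phase, moves the barrier, counted from the minimum at the reactant end of the path, by 0.1 kcal/mol, which counts as about the same.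

B: And for the other one?

A: According to the calculation, going from B3LYP-D3(BJ)/def2-SVP to ωB97M-V/def2-TZVP//B3LYP-D3(BJ)/def2-SVP, in electronic energy in the gas phase, raises the barrier, counted from the minimum at the reactant end of the path, by 3.2 kcal/mol.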